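The bonds to make and to break can be read off this drawing: `C(c1ccccc1)OC(/[CH:5]=[CH:3]/C1[C@H](C=O)[C@]2(C)[C@@H](CC=1)C(C)(CCC2)C)=O.C1[CH:9]=[CH:4][CH:2]=[CH:6]1>>c1(COC(=O)[C@H:5]2[C@@H:3]([C@H:6]3[CH:2]=[CH:4][C@@H:9]2C3)C2[C@H](C=O)[C@@]3([C@H](C(CCC3)(C)C)CC=2)C)ccccc1`. We have to make C3-C6 and C5-C9, and the drawing shows no bond that goes entirely. Around them, C3-C5 becomes single, C6-C2 becomes a single bond, C4-C9 becomes single, and C2-C4 turns into a double bond.

As drawn, the step is a Diels-Alder reaction.

Let us take the reacting atoms one at a time and see what sits on them. C5 carries the benzyl ester group, bonded through its carbonyl carbon. C3 is bonded to a ring carbon that has a double bond of its own, and the next ring carbon bears the aldehyde group. The aldehyde group and that ring double bond are drawn the same on both sides of the arrow. C6 and C9 each bear one hydrogen and are joined through the methylene carbon of the cyclopentadiene. In the product that methylene carbon bridges C6 and C9, and C2-C4 is the double bond that remains from the cyclopentadiene.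

A word on terms before we go on: GFN2-xTB yielded the Wiberg bond orders and the charges.

Now we can write our questions on the board. The two alkene carbons carry different groups, an ester on one and a ring carbon on the other. Do the two new bonds stand alike at the saddle point? Which partner gives up charge, and which takes it up? How large is the barrier, and where does the step finish? The source of both energies and geometries is a neural network potential named OrbMol v2. The potential was trained to match ωB97M-V/def2-TZVPD. Energies and geometries both carry a correction from a small network trained on similar steps at the potential's target DFT level.

We begin with the lengths. C3-C6 in the transition structure, 2.14 Å, is shorter than C5-C9, 2.27 Å. For scale, we set beside these C3-C6 measuring 1.57 Å at the product end of the path and C5-C9 measuring 1.56 Å at the product end.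

How far have the new bonds come in terms of bond order? We find C3-C6 with a bond order of 0.35 in the transition state and C5-C9 with a bond order of 0.28. And what of the alkene of the substrate and the double bonds of the cyclopentadiene? Here we find C3-C5 with a bond order of 1.43, C6-C2 with a bond order of 1.45 and C4-C9 with a bond order of 1.48. The inner bond of the cyclopentadiene shows C2-C4 with a bond order of 1.40.

Next, the question of charge between the partners. The cyclopentadiene has given up electron density at the saddle point, and the substrate has taken up electron density at the transition state.

That brings us to the energies. For these, the zero is the two partners' complex, with gas-phase electronic energy.

How high is the climb? The calculation puts an activation barrier of 18.9 kcal/mol on this step. And where does the step finish? For the whole step we write down a reaction energy that comes to -20.9 kcal/mol between the minima at either end. The barrier counts from a single conformer and arrangement of the partners, and a lower one may exist. The carbonyl group on the alkene lies under the diene (endo), and the other approach is not told here.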